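Question: for the rearrangement `N[CH:7](N)[C@@H:8](N)[O:5]O>>N[C:7](N)([O:5]O)[CH2:8]N`, what does a forecast made from the structures alone say about the barrier and the transition state, and what does the calculation give on each point?

On seeing the structures, the forecaster thought of a swap of two substituents between neighbouring carbons. The drawn structures show what must happen. In the reactant `N[CH:7](N)[C@@H:8](N)[O:5]O`, C7 bears two amino groups and H7, and C8 bears one amino group and the hydroperoxy group through O5. In the product `N[CH2:8][C:7](N)(N)[O:5]O`, the hydroperoxy group stands on C7 and the former H7 stands on C8. C7-H7 breaks and C8-O5 breaks. C8-H7 forms and C7-O5 forms. The two carbons stay joined throughout, and the reacting atoms form a ring of four atoms at the transition state.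

The forecaster pictured the hydrogen bridging the two carbons on one side while the oxygen would bridge them on the other. It reasoned that the barrier would depend on how well both migrating groups could be shared between C7 and C8 in one event. The forecaster argued that the amino groups should support positive character on the carbon skeleton during the shift, and that this would take something off the cost. The forecaster judged that a four-centre arrangement would overlap poorly all the same, so the barrier was expected to stay high. For the geometry, the hydrogen was expected to sit about midway between the carbons, with the forming C8-H7 contact stretched beyond a normal bond. The breaking C8-O5 bond was expected to be elongated in like measure. The forecaster concluded that the transition state would be central, skewed toward neither end.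

Now the calculation, beginning with the geometry of the saddle point. The hydrogen starts with C7-H7 at 1.11 Å at the reactant end of the path, and the optimised saddle point has C7-H7 at 1.73 Å at the transition state. Toward its new carbon, the same structure shows C8-H7 at 1.62 Å. On this distance, the forecast of 1.35 Å for C8-H7 came out 0.27 Å too short. The oxygen begins with C8-O5 at 1.44 Å at the reactant end of the path and is found with C8-O5 at 2.00 Å at the transition state. The forecast of 1.90 Å for C8-O5 came out 0.10 Å too short, which counts as a hit. The fourth side of the ring is C7-O5 at 2.40 Å, against C7-O5 at 1.46 Å at the product end of the path. The saddle point carries a single imaginary frequency of 1049i cm-1. In that mode, C8-H7 makes up 46% of the stretching of the four forming and breaking bonds in the imaginary mode, and C7-H7 makes up 41% of the stretching of the four forming and breaking bonds in the imaginary mode.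

How far has each bond come? A word on the quantities: the bond orders are of Wiberg's kind, in the IAO basis and the charges are IAO charges, at B3LYP-D3(BJ)/def2-SVP. For the two breaking bonds, C7-H7 has covered 73% of the way to its product bond order at the transition state, and C8-O5 has covered 65% of the way to its product bond order. For the two forming bonds, C8-H7 has covered 37% of the way to its product bond order, while C7-O5 has covered 4% of the way to its product bond order. Between the forming bonds, the bond order of C7-O5 at the transition state, 0.06, is smaller than that of C8-H7, 0.35. As for the sequence, along the path C7-O5 lags behind C8-O5, and the path runs in one stage. Over the whole ring, on average the four forming and breaking bonds stand at 45% of their change in bond order at the transition state. Regarding the position of the saddle point, the blind forecast that the transition state would be central holds: this is a central transition state.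

The charges describe the migrating atoms. The hydrogen goes from H7 with a charge of 0.12 e at the reactant end of the path to H7 with a charge of -0.20 e at the transition state. The oxygen goes from O5 with a charge of -0.24 e at the reactant end of the path to O5 with a charge of -0.47 e at the transition state. The carbon that gives up the hydrogen goes from C7 with a charge of 0.09 e at the reactant end of the path to C7 with a charge of 0.33 e at the transition state.

Last comes the energy. The convention is this: barriers are counted from the minimum at the reactant end of the path; unless something else is named they are given in electronic energy, in the gas phase, at ωB97M-V/def2-TZVP//B3LYP-D3(BJ)/def2-SVP. Between the two ends, the computed result is a -3.4 kcal/mol reaction energy in electronic energy between the minima at the two ends of the path at ωB97M-V/def2-TZVP//B3LYP-D3(BJ)/def2-SVP in the gas phase. Two other functionals were applied to the climb: one gives a 79.1 kcal/mol barrier in electronic energy above the minimum at the reactant end of the path at B3LYP-D3(BJ)/def2-SVP in the gas phase. The other gives an 89.9 kcal/mol barrier in electronic energy above the minimum at the reactant end of the path at M06-2X/def2-TZVP//B3LYP-D3(BJ)/def2-SVP in the gas phase. The reference value is an 87.4 kcal/mol barrier in electronic energy above the minimum at the reactant end of the path at ωB97M-V/def2-TZVP//B3LYP-D3(BJ)/def2-SVP in the gas phase. Set against this value, the blind forecast of 55.0 kcal/mol for the barrier in electronic energy above the minimum at the reactant end of the path at ωB97M-V/def2-TZVP//B3LYP-D3(BJ)/def2-SVP in the gas phase came out 32.4 kcal/mol too low.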